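`CC(=O)[C@H:5]1[N:7]([CH3:9])[CH2:4]1`

What has to change in this ring-opening step, and how far does its barrier move from one kind of calculation to the other?

The bonds at stake are C9-C5, C4-C5 and C9-N7, in this reaction: `CC(=O)[C@H:5]1[N:7]([CH3:9])[CH2:4]1>>CC(=O)[C@H:5]([N:7]=[CH2:4])[CH3:9]`. What changes in this step is this: a carbon-carbon bond forms, a carbon-carbon bond breaks, a carbon-nitrogen bond breaks and a carbon-nitrogen single bond becomes a double bond; the class of this step holds steps that start from one molecule, taken from two public data sets and computed anew, that share one pattern of such changes with it. The sorting looks at the changing bonds and at which of them share an atom, at nothing beyond in the molecule; the members hold up to 10 non-hydrogen atoms.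

Start with the reactant, `CC(=O)[C@@H:5]1[CH2:4][N:7]1[CH3:9]`. Its three-membered ring is made of C5, N7 and C4. C5 is a ring carbon bearing one hydrogen and an acetyl group, whose carbonyl carbon is joined directly to it. C4 is the ring's methylene carbon, with two hydrogens. N7 is the ring nitrogen, and its third bond goes to the methyl carbon C9. Now read across the arrow. C9-N7 breaks, and C9 leaves the nitrogen. C9-C5 forms, placing that carbon on the neighbouring ring carbon. C4-C5 breaks, which opens the ring. N7-C4 rises to a double bond. The product, `[CH2:4]=[N:7][C@H:5]([CH3:9])C(C)=O`, is an open chain: it holds a new carbon-nitrogen double bond with a methylene end at C4, N7 now bears C5 and C4 alone, and C5 bears the methyl group C9 beside its hydrogen, its acetyl group and N7. At the saddle point the reacting atoms C4, C5, N7 and C9 form a ring of four atoms.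

Gas phase, electronic energies, barriers from the minimum at the reactant end of the path; the geometries come from B3LYP-D3(BJ)/def2-SVP. From B3LYP/def2-SVP to B3LYP-D3(BJ)/def2-SVP this step's barrier goes from 94.0 kcal/mol to 92.9 kcal/mol: by -1.1 kcal/mol. Its class, 162 steps computed alike, has a median of -0.6 kcal/mol for that change, with eight of ten from -1.7 kcal/mol to +0.2 kcal/mol: this step lies inside that span. Here the allowance outweighs the class's median move, -0.6 kcal/mol; the barrier at B3LYP-D3(BJ)/def2-SVP of a next step computed alike is estimated by its barrier at B3LYP/def2-SVP with the class's median added, give or take 1.1 kcal/mol: the sum lay that near in eight of ten or more of the steps counted. If nothing is added, this step's barrier at B3LYP/def2-SVP is 1.1 kcal/mol off the one at B3LYP-D3(BJ)/def2-SVP; the sum with the median, 93.4 kcal/mol, is 0.5 kcal/mol off, within the allowance. This step is itself among the 162 steps counted.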